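How do I know which number someone means when they quote "the barrier" of this step?

Begin with the ring of five atoms in which the bonds change, here in the reaction as drawn: `CC(=O)[C:4]#[N+:2][N-:6]C.C[C:9](C)=[N:8]C(F)(F)F>>CC(=O)[C:4]1=[N:2][N:6](C)[C:9](C)(C)[N:8]1C(F)(F)F`. C4, N2 and N6 belong to the molecule on the left, N8 and C9 to the one on the right. C4-N8 and N6-C9 are the new bonds that close the ring, C4-N2 drops from a triple to a double bond, and N8-C9 drops to a single bond. As drawn, from left to right, this step is a 1,3-dipolar cycloaddition of a nitrile imine to an imine. One saddle point lies between these two ends. How high is it, in which kind of energy, and counted from where?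

Let us fix the convention: energies are given in electronic energy at ωB97M-V/def2-TZVP//B3LYP-D3(BJ)/def2-SVP in the gas phase and a barrier is counted from the separated molecules, unless something else is named. On this convention the step has a barrier that comes to 3.5 kcal/mol above the separated molecules, in electronic energy at ωB97M-V/def2-TZVP//B3LYP-D3(BJ)/def2-SVP in the gas phase. Now walk through the kinds of energy, starting from that bare electronic value. Next comes a barrier that comes to 4.6 kcal/mol above the separated molecules, in electronic energy with zero-point energy at ωB97M-V/def2-TZVP//B3LYP-D3(BJ)/def2-SVP in the gas phase. The enthalpy of activation is the difference in enthalpy between the transition state and the reactants: the electronic energy difference plus the zero-point and thermal terms and the pressure-volume work. For enthalpy the step has a barrier that comes to 4.0 kcal/mol above the separated molecules, in enthalpy at ωB97M-V/def2-TZVP//B3LYP-D3(BJ)/def2-SVP in the gas phase. Free energy then brings a barrier that comes to 18.9 kcal/mol above the separated molecules, in free energy (harmonic, 1 atm) at ωB97M-V/def2-TZVP//B3LYP-D3(BJ)/def2-SVP in the gas phase. The treatment of low modes gives a barrier that comes to 19.2 kcal/mol above the separated molecules, in free energy (low modes after Grimme, 1 atm) at ωB97M-V/def2-TZVP//B3LYP-D3(BJ)/def2-SVP in the gas phase. Turn to the other standard state, and the harmonic treatment brings a barrier that comes to 17.0 kcal/mol above the separated molecules, in free energy (harmonic, 1 M) at ωB97M-V/def2-TZVP//B3LYP-D3(BJ)/def2-SVP in the gas phase. The low-mode treatment there brings a barrier that comes to 17.3 kcal/mol above the separated molecules, in free energy (low modes after Grimme, 1 M) at ωB97M-V/def2-TZVP//B3LYP-D3(BJ)/def2-SVP in the gas phase.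

Each of these numbers belongs to the same saddle point, and each is counted from the separated molecules. The zero can move as well, to the complex that the two partners form. Counted that way, the step has a barrier that comes to 12.3 kcal/mol above the complex of the two partners, in electronic energy at ωB97M-V/def2-TZVP//B3LYP-D3(BJ)/def2-SVP in the gas phase. For free energy the same zero gives a barrier that comes to 15.1 kcal/mol above the complex of the two partners, in free energy (harmonic, 1 atm) at ωB97M-V/def2-TZVP//B3LYP-D3(BJ)/def2-SVP in the gas phase. With the low modes treated as before, it gives a barrier that comes to 14.0 kcal/mol above the complex of the two partners, in free energy (low modes after Grimme, 1 atm) at ωB97M-V/def2-TZVP//B3LYP-D3(BJ)/def2-SVP in the gas phase. Counted from the complex of the two partners the barrier in electronic energy at B3LYP-D3(BJ)/def2-SVP in the gas phase is 12.0 kcal/mol higher than counted from the separated molecules. The depth of the complex is no sharp number here: in a double-zeta basis close partners borrow each other's basis functions, and that lowers both the complex and the transition state by a few kcal/mol against the separated molecules.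

Now to where the step leads. The path has a reaction energy of -40.3 kcal/mol between the minima at the two ends of the path, in electronic energy at B3LYP-D3(BJ)/def2-SVP in the gas phase. The path shows a reaction energy of -45.7 kcal/mol between the minima at the two ends of the path, in electronic energy at ωB97M-V/def2-TZVP//B3LYP-D3(BJ)/def2-SVP in the gas phase.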